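The bonds that have to be made and broken carry their atom labels in `O=[S@@:4]1[CH2:7][C:8](F)=[CH:3][CH2:5][O:1]1>>O=[S:4]=[O:1].F[C:8](=[CH2:7])[CH:3]=[CH2:5]`. As drawn, from left to right, this step is a retro-hetero-Diels-Alder loss of sulfur dioxide from a sultine to a diene. Two bonds break, C7-S4 and C5-O1, and both belong to the ring of the reactant `O=[S@@:4]1[CH2:7][C:8](F)=[CH:3][CH2:5][O:1]1`. That ring has six members: S4, C7, C8, C3, C5 and O1, in this order around it. S4 is bonded to C7 and O1 inside the ring and carries a second oxygen outside it, and the drawing fixes the configuration at this sulfur. C7 and C5 are both methylene carbons, C7 bonded to S4 and C8, C5 bonded to O1 and C3. C8 and C3 share the one carbon-carbon double bond of the ring. C8 bears the fluorine, the single substituent on the carbon part of the ring, and C3 bears one hydrogen. The fluorine thus stands on the alkene carbon next to the methylene carbon bonded to sulfur, and the alkene carbon C3 stands next to the methylene carbon bonded to oxygen. Besides the two breaking bonds, four bonds change order. C7-C8 rises to a double bond, C3-C5 rises to a double bond, and C8-C3 drops to a single bond. O1-S4 rises to a double bond. What comes apart is one ring, and what is new are two molecules: `O=[S:4]=[O:1]`, in which S4 bears its two oxygens as double bonds, and the open-chain `[CH2:5]=[CH:3][C:8](=[CH2:7])F`, with C7 and C5 as terminal methylene ends and the fluorine still on C8. Barriers from the reactant at its lowest located minimum, in electronic energy, in the gas phase, on geometries optimised at B3LYP-D3(BJ)/def2-SVP. Between B3LYP/def2-SVP and B3LYP-D3(BJ)/def2-SVP this step's barrier moves by -0.5 kcal/mol: from 20.2 kcal/mol to 19.7 kcal/mol. The 82 steps of its class computed alike show -0.5 kcal/mol in the median for that change, eight of ten between -2.0 kcal/mol and +0.2 kcal/mol: this step lies inside that span. A small median move, -0.5 kcal/mol: what counts on a next step of this class computed alike is the allowance, 1.5 kcal/mol around the barrier at B3LYP/def2-SVP with the median added: it held in eight of ten or more of these steps. On this step itself 20.2 kcal/mol with the median added gives 19.7 kcal/mol, 0.0 kcal/mol from the 19.7 kcal/mol at B3LYP-D3(BJ)/def2-SVP: within that allowance; without the median added the miss is 0.5 kcal/mol; this step is one of the 82 steps counted.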